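`CC(C)(C)O[C:5](=[CH2:8])[CH2:7][Se@@:6](C)=[O:3]`

A tert-butoxy group sits on the alkene carbon C5 and a methyl group on the selenium atom Se6 in the step drawn as `CC(C)(C)O[C:5](=[CH2:8])[CH2:7][Se@@:6](C)=[O:3]>>CC(C)(C)O[C:5]([CH2:8][O:3][Se:6]C)=[CH2:7]`. The step drawn here, read from left to right, is a [2,3]-sigmatropic rearrangement of an allylic sulfoxide or selenoxide (the Mislow-Evans type). The reactant is an allylic selenoxide in which C5 carries a double bond to the terminal methylene carbon C8 and a single bond to the methylene carbon C7. C7 is joined to Se6, which bears the oxygen O3 through a double bond and is drawn as a stereocentre. With its tert-butoxy oxygen on an alkene carbon, the reactant is also an enol ether. The product is a selenenate ester, and its selenium atom carries only O3 and the methyl group, with no stereocentre drawn. Between these two structures, C8-O3 forms and C7-Se6 breaks. C5-C7 rises to a double bond, C8-C5 drops to a single bond, and Se6-O3 drops to a single bond. At the saddle point the reacting atoms C8, C5, C7, Se6 and O3 form a ring of five atoms. Barriers are told in electronic energy, at B3LYP-D3(BJ)/def2-SVP; the geometries are those optimised in the gas phase, and a solvent model enters by single-point energies on them; as its zero a barrier has the reactant at its lowest located minimum. This step's barrier is 13.4 kcal/mol in the gas phase and 16.3 kcal/mol in a conductor-like polarizable continuum model of acetonitrile: the change of medium shifts the barrier by +2.9 kcal/mol. Looking at all 157 counted steps of this class, eight of ten shifts lie from +1.9 kcal/mol to +3.4 kcal/mol, around a median of +2.8 kcal/mol; this step is one of the counted; it lies within that span. With a further step of the class in view, add 2.8 kcal/mol to its barrier in the gas phase to estimate the one in the conductor-like model of acetonitrile, plus or minus 0.9 kcal/mol, the span's greatest distance from the median; such a margin leaves the continuum model's own error aside. For the step at hand, 13.4 kcal/mol plus 2.8 kcal/mol gives 16.2 kcal/mol; the calculation in the conductor-like model of acetonitrile gives 16.3 kcal/mol, so that 0.1 kcal/mol lies between the two, inside the margin; the barrier in the gas phase, left as it is, lies 2.9 kcal/mol from the value computed in the conductor-like model of acetonitrile. On the same geometries the more reliable ωB97M-V/def2-TZVP gives this step a gas-phase barrier of 23.6 kcal/mol.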